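Student: When diazomethane adds to the allyl group of this maleimide, where along the way does the energy peak, and how far have the two new bonds come there?

Tutor: Let us begin with what the drawings show. One reactant is `[CH2:6]=[N+:3]=[N-:1]`, a chain of three heavy atoms: the methylene carbon C6, the central nitrogen N3 with a formal positive charge, and the terminal nitrogen N1 with a formal negative charge. The other is `O=C1C=CC(=O)N1C[CH:9]=[CH2:4]`. Its reacting atoms are the two carbons of the terminal alkene. C4 is the unsubstituted methylene end. C9 carries one hydrogen and a methylene group, and that methylene group is attached to the ring nitrogen of the imide, which is flanked by two carbonyl groups. The imide ring holds an alkene of its own, but in the product `O=C1C=CC(=O)N1C[C@H:9]1[N:1]=[N:3][CH2:6][CH2:4]1` this one stands unchanged.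

Now compare the two sides of the reaction. C6-C4 forms and N1-C9 forms, so a ring closes that holds C6, N3, N1, C9 and C4. C4-C9 drops to a single bond, and C6-N3 drops to a single bond as well. The reacting atoms form a ring of five atoms at the transition state.

That leaves your questions open. Where on the path does the transition state lie? How long are the two new bonds there, and what does the climb cost? Does the path hold any stop between the two ends?

Two conventions are needed for the numbers: the bond orders are of Wiberg's kind, in the IAO basis and the charges are IAO charges, and the level is B3LYP-D3(BJ)/def2-SVP in the gas phase and the energies are given in electronic energy, unless something else is named; a barrier is counted from the complex of the two partners.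

Look at the top of the path, and there at the two gaps between the partners. In the calculation, at 36% of the stretch of the path in which the bonds change the electronic energy at B3LYP-D3(BJ)/def2-SVP in the gas phase is 16.3 kcal/mol above the complex of the two partners, with C6-C4 at 2.16 Å (bond order 0.40), N1-C9 at 2.39 Å (0.28). That point is the saddle point itself: the transition state lies at 36% of the stretch of the path in which the bonds change, and judged by how far the bond changes have come, the transition state is early.

The height of the climb is a 16.3 kcal/mol barrier in electronic energy above the complex of the two partners at B3LYP-D3(BJ)/def2-SVP in the gas phase. On the same geometries, the second method yields an 18.9 kcal/mol barrier in electronic energy above the complex of the two partners at ωB97M-V/def2-TZVP//B3LYP-D3(BJ)/def2-SVP in the gas phase.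

As for a stop on the way, the path runs in one stage.

How do the two new bonds progress? For the carbon-carbon bond, C6-C4 is half changed at 43% of the stretch of the path in which the bonds change. For the nitrogen-carbon bond, N1-C9 is half changed at 53% of that stretch.

Now move on beyond the saddle point, toward the product end, and look again at the same two distances and at the energy against the starting complex. The computed path shows that at 73% of the stretch of the path in which the bonds change the electronic energy at B3LYP-D3(BJ)/def2-SVP in the gas phase is 5.9 kcal/mol below the complex of the two partners, with C6-C4 at 1.65 Å (bond order 0.91), N1-C9 at 2.05 Å (0.68).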